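The groups at the reacting atoms can be read straight from the drawing of the reaction, `C[C:4]1=[C:9](c2ccc(F)cc2)[N:8](C)[C:1](=[O:5])[C:3]1=O>>C[C:4](/[C:9](c1ccc(F)cc1)=[N:8]/C)=[C:3]=O.[C-:1]#[O+:5]`. The ring of `C[C:4]1=[C:9](c2ccc(F)cc2)[N:8](C)[C:1](=[O:5])[C:3]1=O` has five atoms: N8, C1, C3, C4 and C9. N8 carries a methyl group. C9, its neighbour on one side, carries a fluorophenyl group with the fluorine para to the point of attachment, and C4 carries a second methyl group. C1, the neighbour of N8 on the other side, bears O5 as a carbonyl oxygen, which makes N8 and C1 an amide linkage within the ring. C3 bears a carbonyl oxygen of its own, and this oxygen has no label in the drawing. The two carbonyl carbons are directly bonded to each other, and C4 and C9 share the one carbon-carbon double bond of the ring.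

As drawn, from left to right, this step is a loss of carbon monoxide from a pyrrole-2,3-dione to an imidoylketene.

One molecule stands on the left of the arrow and two on the right. Two bonds break, N8-C1 and C1-C3, and both belong to C1, so this carbon and O5 part from the ring as `[C-:1]#[O+:5]`, drawn with a triple bond between C1 and O5, a negative formal charge on C1 and a positive one on O5. The five-membered ring is gone, and the remaining atoms form the open chain `C/[N:8]=[C:9](/[C:4](C)=[C:3]=O)c1ccc(F)cc1`. In this chain, N8-C9 rises to a double bond, giving an imine whose nitrogen N8 bears its methyl group and whose carbon C9 bears the fluorophenyl group. C4-C9 drops to a single bond. C3-C4 rises to a double bond, so that C3 now has two double bonds, one to C4 and one to its oxygen, and C4 bears its methyl group at the end of this ketene unit.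

Counted from the reactant at its lowest located minimum; in this class one molecule passes through the saddle point; all at B3LYP-D3(BJ)/def2-SVP, geometries and harmonic frequencies too, as an ideal gas at 298.15 K and 1 atm. The Gibbs free energy of activation is the electronic barrier plus the changes in zero-point energy and thermal enthalpy, plus the entropy term, which is minus the temperature times the change in entropy. This reaction's barrier: 50.6 kcal/mol in electronic energy, 45.7 kcal/mol in free energy; the correction is -4.9 kcal/mol. By itself the entropy term is -2.2 kcal/mol: on one molecule's way to the saddle point, translation and nearly all rotation stay as they were. 176 reactions counted for the class: a median correction of -4.8 kcal/mol, four in five between -5.5 kcal/mol and -4.2 kcal/mol; here it lies inside that range. What to try on a further reaction of the class: take off 4.8 kcal/mol, allow a margin of 0.7 kcal/mol; at least four cases in five stayed inside that. What the median correction gives here, 45.8 kcal/mol, misses the computed 45.7 kcal/mol by 0.1 kcal/mol: inside the margin.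

How often such an estimate holds was counted on some computed cases of the class; for further cases it may hold less often.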